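Start with what hangs on the reacting atoms. In the ketene `CS[CH:6]=[C:5]=O`, C6 carries a methylthio group and one hydrogen and is double-bonded to C5; C5 is the central ketene carbon, and its other double bond goes to oxygen. In the alkene `C1CO[CH:1]=[CH:8]C1`, both ends of the double bond sit in a six-membered ring that holds one oxygen. C1 carries that ring oxygen and one hydrogen; C8 carries a ring methylene and one hydrogen. The ketene is open-chain, so the one ring going in belongs to the alkene partner. The whole step as drawn: `CS[CH:6]=[C:5]=O.C1CO[CH:1]=[CH:8]C1>>CS[C@@H:6]1[C:5](=O)[C@H:1]2OCCC[C@@H:8]12`. As drawn, from left to right, this step is a [2+2] cycloaddition of a ketene with an alkene to a cyclobutanone.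

Two bonds form. C6-C8 joins the sulfur-bearing ketene carbon to the methylene-bearing alkene carbon, and C5-C1 joins the ketene's carbonyl carbon to the oxygen-bearing alkene carbon. C6-C5 drops to a single bond. C1-C8 drops to a single bond. The carbon-oxygen double bond on C5 stays as drawn, and so do the methylthio group and the oxygen ring.

New in the product is a four-membered ring of C6, C5, C1 and C8, fused to the six-membered oxygen ring along C1-C8. C5 is now a ketone carbon within that new ring, flanked by C6 with its methylthio group and C1 with its ring oxygen. The drawn product has three stereocentres, at C6, C1 and C8.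

Electronic energies in the gas phase, barriers from the separated molecules; both levels on geometries from B3LYP-D3(BJ)/def2-SVP. This step's barrier is 19.7 kcal/mol at B3LYP-D3(BJ)/def2-SVP and 23.1 kcal/mol at B3LYP-D3(BJ)/def2-TZVP: it moves by +3.4 kcal/mol. In its class, 87 steps computed alike, the same change comes to +2.9 kcal/mol in the median and to between +2.0 kcal/mol and +4.0 kcal/mol in eight of ten: this step lies inside that span. In eight of ten or more of these steps the class's median, added to the barrier at B3LYP-D3(BJ)/def2-SVP, gave the barrier at B3LYP-D3(BJ)/def2-TZVP to within 1.1 kcal/mol: on a next step of the class computed alike allow for that much. This step's own sum, 22.6 kcal/mol, misses its barrier at B3LYP-D3(BJ)/def2-TZVP by 0.5 kcal/mol: within the allowance; taken as it is, the barrier at B3LYP-D3(BJ)/def2-SVP misses that at B3LYP-D3(BJ)/def2-TZVP by 3.4 kcal/mol; this step is itself among the 87 steps counted.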